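Start with the groups on and next to the reacting atoms, and read them off the reaction as drawn: `O=c1o[cH:1][cH:2][cH:5][cH:3]1.O=C1C[C:9](=[CH2:4])C(=O)O1>>O=C1C[C@@:9]2(C(=O)O1)[C@H:3]1C(=O)O[C@H:1]([CH:2]=[CH:5]1)[CH2:4]2`. As drawn, from left to right, this step is a Diels-Alder reaction of a 2-pyrone with an alkene.

What stands on the left? The pyrone is a six-membered ring of one ring oxygen, one carbonyl carbon and the four labelled carbons C1, C2, C5 and C3, in that sequence, each with one hydrogen. C1 is bonded to the ring oxygen. C3 is bonded to the carbonyl carbon of the lactone. Written with localised double bonds, the ring has them at C1-C2 and C3-C5.

And the alkene? It is a cyclic anhydride: a five-membered ring of two carbonyl carbons, the oxygen that links them, a ring methylene group and C9. C9 carries one of the carbonyl groups directly, is bonded to the ring methylene group, and holds no hydrogen. Its double bond to C4 lies outside the ring. C4 is a methylene end with two hydrogens.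

Which bonds must change? Two bonds form. C3-C9 forms between the pyrone carbon beside the carbonyl carbon and the alkene carbon that carries the anhydride ring. C1-C4 forms between the pyrone carbon beside the ring oxygen and the methylene end. C1-C2, C3-C5 and C9-C4 each drop to a single bond, and C5-C2 rises to a double bond.

What is new in the product? A six-membered carbon ring of C1, C2, C5, C3, C9 and C4 has appeared, and the lactone unit bridges C1 and C3. C9 is now a quaternary spiro centre, shared by the new ring and the anhydride ring.

B3LYP-D3(BJ)/def2-SVP, gas phase, for energies, geometries and harmonic frequencies alike; in this class two molecules meet at the saddle point, and both barriers count from the separated molecules. The energy that vibrations keep at absolute zero, the zero-point energy, differs between starting point and saddle point: that difference is added. The barrier goes from 10.6 kcal/mol in electronic energy to 12.1 kcal/mol with zero-point energy: by +1.5 kcal/mol. 34 reactions counted for the class: a median correction of +1.5 kcal/mol, four in five between +1.3 kcal/mol and +1.7 kcal/mol. For a further reaction of the class: its electronic barrier plus 1.5 kcal/mol, margin 0.2 kcal/mol: enough in at least four of five counted reactions. 10.6 kcal/mol plus 1.5 kcal/mol makes 12.1 kcal/mol; computed: 12.1 kcal/mol; the gap, 0.0 kcal/mol, lies inside the margin.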